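`O[CH:9]=[O:2].O[CH:4]=[O:8]`

A forecaster working blind could see the structures, the bonds that change, the level, the medium and what was asked, and it could see no number of the calculation. Partner A is `O=CO`, which bears O2 and C9, and partner B is `O=CO`, which bears C4 and O8. Each of the two molecules carries a carbonyl group and a hydroxyl group on the same carbon. The drawing pairs them head to tail: C9-O8 forms, O2-C4 forms, and C9-O2 and C4-O8 each drop to a single bond. The product is a four-membered ring of alternating carbons and oxygens, and each carbon keeps its hydroxyl group.

From these structures the forecaster reasoned that a concerted, face-to-face union of two double bonds would have no favorable orbital pathway in the ground state. It argued that closing so small a ring would add to the cost. It expected a barrier above typical pericyclic values. The forecaster reasoned that the twofold symmetry of the head-to-tail pairing should give a symmetric transition state, with both new bonds at the same partial length. It pictured each carbon-oxygen bond closing from a wide separation toward an ordinary single bond, and it expected the transition state to hold each bond at a partial length between those ends. It thought the product likely to lie uphill, so it judged that the transition state should not be early. It reasoned that the new bonds would still stand short of their final lengths, and it concluded that the transition state would be central and not late.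

The energies come first, and one convention covers them: energies are given in electronic energy at ωB97M-V/def2-TZVP//B3LYP-D3(BJ)/def2-SVP in the gas phase, unless something else is named, and a barrier is counted from the separated molecules. Reaching the saddle point costs each molecule deformation, and the electronic distortion energy of partner A at B3LYP-D3(BJ)/def2-SVP in the gas phase, 16.1 kcal/mol, is smaller than that of partner B, 19.3 kcal/mol. Between the deformed partners the calculation sets an electronic interaction energy of 9.0 kcal/mol between the two distorted partners at the transition state at B3LYP-D3(BJ)/def2-SVP in the gas phase. The 16.1 kcal/mol of electronic energy to distort partner A, the 19.3 kcal/mol of electronic energy to distort partner B and the electronic interaction energy of 9.0 kcal/mol between them add up to the barrier of 44.4 kcal/mol in electronic energy above the separated molecules at B3LYP-D3(BJ)/def2-SVP in the gas phase. The climb itself comes out as a 43.6 kcal/mol barrier in electronic energy above the separated molecules at ωB97M-V/def2-TZVP//B3LYP-D3(BJ)/def2-SVP in the gas phase. The blind forecast of 45.0 kcal/mol for the barrier in electronic energy above the separated molecules at ωB97M-V/def2-TZVP//B3LYP-D3(BJ)/def2-SVP in the gas phase was 1.4 kcal/mol too high, which counts as a hit.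

Next comes the geometry of the saddle point, with its ring of four reacting atoms. The optimised structure has C9-O8 at 1.80 Å at the transition state. The forecast of 1.95 Å for C9-O8 was 0.15 Å too long, which counts as a hit. The other new bond appears as O2-C4 at 1.80 Å. The forecast of 1.95 Å for O2-C4 was 0.15 Å too long, which counts as a hit. The closed ring has C9-O8 at 1.43 Å at the product end of the path and O2-C4 at 1.42 Å.

Two terms enter next: by bond order is meant the Wiberg bond order in the IAO basis, by charge the IAO charge, at B3LYP-D3(BJ)/def2-SVP. The path takes O2 from a charge of -0.47 e on O2 at the reactant end of the path to a charge of -0.55 e on O2 at the transition state. The same comparison for O8 sets a charge of -0.42 e on O8 at the reactant end of the path beside a charge of -0.51 e on O8 at the transition state.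

How far have the bonds come at the saddle point? The new bonds show a bond order of 0.43 for C9-O8 and a bond order of 0.42 for O2-C4. The old carbonyl bonds show a bond order of 1.23 for C9-O2 and a bond order of 1.26 for C4-O8. C9-O8 has covered 47% of the way to its product bond order, and O2-C4 has covered 45% of the way to its product bond order. On average the two forming bonds stand at 46% of their change in bond order. As to the look of the saddle point, the blind forecast that the transition state would be central holds: this is a central transition state.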